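`COC[C:1]#[N+:10][CH-:2][C:6](C)=[C:8](C)[CH3:4]>>COC/[CH:1]=[N:10]/[CH:2]=[C:6](/C)[C:8](C)=[CH2:4]`

`C[C:8]([CH3:4])=[C:6](C)[CH-:2][N+:10]#[C:1]C#N>>C[C:8](=[CH2:4])/[C:6](C)=[CH:2]\[N:10]=[CH:1]\C#N`

Read from left to right, both reactions drawn here are of one class: each is a [1,6] shift of hydrogen from a methyl group, cis to the dipole on the far carbon of the vinyl group, to the nitrile carbon of a C-vinyl nitrile ylide, giving a 2-azatriene.

The single change between the two structures is the group on C1, an atom that gains a bond: the methoxymethyl member carries a methoxymethyl group there, joined through its methylene carbon, and the cyano member carries a cyano group. Everything else in the two drawings is alike. Each reactant is an open chain with formal charges: C1 is triple-bonded to N10, which bears the positive charge, and N10 is bonded to C2, which bears the negative charge and one hydrogen. C2 is joined to C6, and C6, with a methyl group of its own, is double-bonded to C8. C8 bears two methyl groups, and C4 is the carbon of one of them. In both members the H4-C4 bond breaks and the H4-C1 bond forms. Along the chain, C4-C8 rises to a double bond, C8-C6 drops to a single bond and C6-C2 rises to a double bond. Each product is a neutral open chain in which double bonds join C1 to N10, C2 to C6 and C8 to C4, and C1 holds the former H4 beside the group that differs.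

Electronic energy and the level B3LYP-D3(BJ)/def2-SVP apply to every barrier here; either member's barrier starts from the reactant at its lowest located minimum; the energies in both media rest on the geometries optimised in the gas phase; no lower barrier is named where the two lie within 1.0 kcal/mol.

The barriers in the gas phase are 12.0 kcal/mol for the methoxymethyl member and 13.9 kcal/mol for the cyano member, a gap of 1.9 kcal/mol with the methoxymethyl member as the lower.

In a conductor-like polarizable continuum model of toluene the calculation gives 12.7 kcal/mol for the methoxymethyl member and 14.7 kcal/mol for the cyano member; the gap is 2.0 kcal/mol, and the lower barrier is the methoxymethyl member's.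

The change from the gas phase to the conductor-like model of toluene moves the methoxymethyl member's barrier by +0.7 kcal/mol and the cyano member's by +0.8 kcal/mol: the gap (the cyano member's barrier less the methoxymethyl member's) goes from +1.9 kcal/mol to +2.0 kcal/mol and so moves by 0.1 kcal/mol.

Taking the counted pairs of the class together, 123 pairs of 113 reactions, a barrier's move has a median size of 0.6 kcal/mol, a gap's move one of 0.1 kcal/mol, and eight of ten gaps move by no more than 0.3 kcal/mol; taken over the 40 pairs whose gap is called in the gas phase: the same order in the conductor-like model of toluene in 35, the other order in none, too close to call in 5; this pair is among those counted.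

Should a further pair of this class come up, the gap in the gas phase stands for the gap in the conductor-like model of toluene, give or take 0.3 kcal/mol in eight cases of ten; a single barrier is another matter: its median move, 0.6 kcal/mol, is at least twice the gap's, 0.1 kcal/mol; the 0.3 kcal/mol comes from the spread of the gaps' moves and says nothing of the error of the continuum model.

This pair's gap moves by 0.1 kcal/mol, within the allowance of 0.3 kcal/mol; the pair's order holds: the methoxymethyl member has the lower barrier in the gas phase and in the conductor-like model of toluene.

How often such an estimate holds was counted on some computed cases of the class; for further cases it may hold less often.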